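`C[C:2]1(C)[CH:1]=[CH:8][CH:5]=[CH:3][S:4]1>>C[C:2](C)=[CH:1]/[CH:8]=[CH:5]\[CH:3]=[S:4]`

`C[C:2]1(C)[S:4][CH:3]=[CH:5][CH:8]=[C:1]1C=O>>C[C:2](C)=[C:1](C=O)/[CH:8]=[CH:5]\[CH:3]=[S:4]`

One class holds both reactions shown: taken from left to right as drawn, either one is a six-electron ring opening of a 2H-thiopyran, in which the bond from sulfur to the saturated ring carbon breaks, to an open-chain thiocarbonyl compound with a cis middle double bond.

The single change between the two structures stands on C1: the hydrogen member carries a hydrogen atom there, the formyl member a formyl group. On the left-hand side of each reaction stands a six-membered ring, with the atoms S4, C3, C5, C8, C1 and C2 in sequence and C2, a saturated carbon with two methyl groups, bonded back to S4. On the right-hand side of each stands an open chain, with S4 as the terminal atom at one end and the dimethyl-bearing C2 at the other. The bond changes are the same in both members. S4-C2 breaks, and the right-hand side has no bond between atoms that are unbonded on the left. S4-C3, C2-C1 and C8-C5 each rise to a double bond; C1-C8 and C5-C3 each drop to a single bond. The formyl group stands on C1 on both sides of its reaction. C1 is itself an atom whose bonds change, through C2-C1 and C1-C8, and it is next to C2, the carbon that loses S4.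

Lower means more negative or less positive, and a lower member is named only where the two differ by more than 1.0 kcal/mol; both reaction energies are defined alike: the difference between the reactant and the product, each at its lowest located minimum, with the left-hand side subtracted; structures are not part of the comparison: reactants and products are the gas-phase ones in both media; the level B3LYP-D3(BJ)/def2-SVP and electronic energy are common to the four reaction energies. In the gas phase the hydrogen member shows a reaction energy of 10.9 kcal/mol, the formyl member one of 21.0 kcal/mol; the difference comes to 10.1 kcal/mol, and the lower value belongs to the hydrogen member. In a conductor-like polarizable continuum model of toluene the reaction energy of the hydrogen member is 9.6 kcal/mol and that of the formyl member 20.3 kcal/mol: a difference of 10.7 kcal/mol, and the hydrogen member lies lower. The difference, the formyl member's reaction energy less the hydrogen member's, is what a formal exchange would cost or give: the formyl member's reaction forwards together with the hydrogen member's backwards. As the medium changes, the hydrogen member's reaction energy shifts by -1.3 kcal/mol, the formyl member's by -0.7 kcal/mol; with its sign, the difference is +10.1 kcal/mol before and +10.7 kcal/mol after the change, 0.6 kcal/mol apart. Within the class (222 counted pairs from 205 reactions), the median shift of a reaction energy is 0.7 kcal/mol in size, the median change of a difference 0.3 kcal/mol; eight in ten differences change by 0.6 kcal/mol or less; a lower member is named in the gas phase in 181 pairs; in the conductor-like model of toluene that member stays lower in 177, gives way in none, and the call is too close in 4; this pair is part of that count. In the case of one more pair from this class, the difference in the gas phase is kept as the estimate in the conductor-like model of toluene, with 0.6 kcal/mol either way covering eight cases out of ten; the lower member stays the lower in 177 of 181 pairs that can be ranked; the 0.3 kcal/mol of a difference compares with 0.7 kcal/mol for a reaction energy on its own: at least double; whether the continuum model is right in itself, these counts do not say. This pair: a change of 0.6 kcal/mol in the difference, within the 0.6 kcal/mol that covers eight pairs in ten; the hydrogen member stays the lower member, in the gas phase and in the conductor-like model of toluene.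

How often such an estimate holds was counted on some computed cases of the class; for further cases it may hold less often.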